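The step to examine is `C/[N:8]=[CH:6]/[CH:1]=[C:3](/c1ccc([N+](=O)[O-])cc1)[O:2][C:7](C)=O>>C[N:8](/[CH:6]=[CH:1]\[C:3](c1ccc([N+](=O)[O-])cc1)=[O:2])[C:7](C)=O`. On the left, N8 carries a methyl group and is drawn double-bonded to C6, and C6 is joined through C1 to C3. C3 carries a nitrophenyl ring and the oxygen O2. O2 in turn carries the acetyl carbon C7, which holds a methyl group and a carbonyl oxygen of its own. On the right, C7 sits on N8 and O2 has become a ketone oxygen on C3. Reading across the arrow, N8-C7 forms and O2-C7 breaks. C6-C1 rises to a double bond, and C3-O2 rises to a double bond. N8-C6 drops to a single bond, and C1-C3 drops to a single bond. As drawn, from left to right, this step is a 1,5-shift of an acyl group from oxygen to nitrogen.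

Two questions are open. How high is the saddle point between the two minima, and what happens to that number when the same structures are evaluated by other methods? For the energies that come next, unless something else is named, an energy here is an electronic energy at ωB97M-V/def2-TZVP on geometries from B3LYP-D3(BJ)/def2-SVP in the gas phase, and a barrier is counted from the reactant at its lowest located minimum. The calculation places the saddle point at a 10.6 kcal/mol barrier in electronic energy above the reactant at its lowest located minimum at ωB97M-V/def2-TZVP//B3LYP-D3(BJ)/def2-SVP in the gas phase. That figure is one of several for one and the same saddle point, and the structures stay fixed while the energy method changes: the barrier in electronic energy above the reactant at its lowest located minimum in the gas phase, always with the saddle point and the minima on both sides as optimised at B3LYP-D3(BJ)/def2-SVP, comes to 7.6 kcal/mol at B3LYP-D3(BJ)/def2-SVP, 10.0 kcal/mol at B3LYP-D3(BJ)/def2-TZVP, 11.2 kcal/mol at M06-2X/def2-TZVP, 10.0 kcal/mol at ωB97X-D/6-311+G(d,p) and 10.6 kcal/mol at ωB97M-V/def2-TZVP. Each comparison can also be stated as a shift from the level of the geometry itself. Starting from that level, going from B3LYP-D3(BJ)/def2-SVP to B3LYP-D3(BJ)/def2-TZVP//B3LYP-D3(BJ)/def2-SVP, in electronic energy in the gas phase, raises the barrier, counted from the reactant at its lowest located minimum, by 2.4 kcal/mol. A second comparison gives a shift of its own: going from B3LYP-D3(BJ)/def2-SVP to M06-2X/def2-TZVP//B3LYP-D3(BJ)/def2-SVP, in electronic energy in the gas phase, raises the barrier, counted from the reactant at its lowest located minimum, by 3.6 kcal/mol. A third completes the set: going from B3LYP-D3(BJ)/def2-SVP to ωB97X-D/6-311+G(d,p)//B3LYP-D3(BJ)/def2-SVP, in electronic energy in the gas phase, raises the barrier, counted from the reactant at its lowest located minimum, by 2.4 kcal/mol.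

Where does the step lead? The step has a reaction energy of -6.2 kcal/mol in electronic energy between the minima at the two ends of the path at ωB97M-V/def2-TZVP//B3LYP-D3(BJ)/def2-SVP in the gas phase. The geometry's own level gives a reaction energy of -6.3 kcal/mol in electronic energy between the minima at the two ends of the path at B3LYP-D3(BJ)/def2-SVP in the gas phase.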